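`FC(F)(F)[C:9]1=[C:1](C(F)(F)F)[C@@:5]2(c3cccc(Cl)c3)O[C@@H:7]1[CH:3]=[CH:2]2>>FC(F)(F)[c:9]1[c:1](C(F)(F)F)[c:5](-c2cccc(Cl)c2)o[cH:7]1.[CH:2]#[CH:3]`

`COC(=O)C[C@:5]12O[C@H:7]([CH:3]=[CH:2]1)[C:9](C(F)(F)F)=[C:1]2C(F)(F)F>>COC(=O)C[c:5]1o[cH:7][c:9](C(F)(F)F)[c:1]1C(F)(F)F.[CH:2]#[CH:3]`

The two reactions drawn here belong to one class: read from left to right, each is a retro-Diels-Alder loss of an alkyne from a 7-oxanorbornadiene to a furan.

In the 3-chlorophenyl member and the (methoxycarbonyl)methyl member alike, the core stays the same: a six-membered carbon ring spanned by a single oxygen bridge. The oxygen joins the two bridgehead carbons, C5 and C7, and C7 bears a hydrogen. On one side of the bridge, C1 and C9 share a double bond and each bears a trifluoromethyl group; C1 is bonded to C5, and C9 to C7. On the other side, C2 and C3 share a double bond and each bears a hydrogen; C2 is bonded to C5, and C3 to C7.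

Two bonds break in both reactions, C5-C2 and C7-C3, and no bond forms between atoms that were apart. C3-C2 becomes a triple bond, and these two carbons leave as acetylene. In the remaining ring, C5-C1 rises to a double bond, C9-C7 rises to a double bond, and C1-C9 drops to a single bond. The oxygen stays on C5 and C7. The product ring is a furan, five atoms with the oxygen among them, and its two trifluoromethyl groups stand on neighbouring carbons.

One group is changed, and it sits directly on C5, at one end of the breaking bond C5-C2. In the 3-chlorophenyl member, C5 carries a phenyl ring with chlorine at its meta position. In the (methoxycarbonyl)methyl member, C5 carries a methylene bearing a methyl ester. Each furan keeps its member's group on C5, and both reactions give acetylene.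

No lower barrier is named where the two lie within 1.0 kcal/mol; no structure is optimised anew for the other kind of energy: geometries and harmonic frequencies are those of B3LYP-D3(BJ)/def2-SVP; all barriers here come from one level, B3LYP-D3(BJ)/def2-SVP, in the gas phase; a barrier means, for both members, the height above the reactant at its lowest located minimum; the free energies are for 298.15 K, each molecule taken as an ideal gas at 1 atm. In electronic energy the barrier is 34.0 kcal/mol for the 3-chlorophenyl member and 36.2 kcal/mol for the (methoxycarbonyl)methyl member; between the two lies a gap of 2.2 kcal/mol, the 3-chlorophenyl member being the lower. For the 3-chlorophenyl member the barrier in free energy is 31.2 kcal/mol, for the (methoxycarbonyl)methyl member it is 31.5 kcal/mol: 0.3 kcal/mol apart, and so too close to call. From electronic energy to free energy the 3-chlorophenyl member's barrier moves by -2.8 kcal/mol and the (methoxycarbonyl)methyl member's by -4.7 kcal/mol; with its sign, as the (methoxycarbonyl)methyl member's barrier less the 3-chlorophenyl member's, the gap reads +2.2 kcal/mol and then +0.3 kcal/mol: a move of 1.9 kcal/mol. Across 202 counted pairs of 157 reactions in this class, barriers move by 3.7 kcal/mol in the median, gaps by 0.2 kcal/mol, each taken without its sign; in eight of ten pairs the gap moves by 0.5 kcal/mol at most; the order that is called in electronic energy, in 95 pairs, stands in free energy in 82, is turned round in none and is too close to call in 13; the count takes in this pair too. When a further pair of the class is taken up, the gap in free energy is estimated as the gap in electronic energy, plus or minus 0.5 kcal/mol in eight cases of ten; against a gap's 0.2 kcal/mol, a barrier's own median move is 3.7 kcal/mol: twice as much or more; these numbers are on the change of the kind of energy alone, not on how true the harmonic treatment is. With 1.9 kcal/mol, the move of this pair's gap lies beyond the allowance of 0.5 kcal/mol; and the order that is called in electronic energy cannot be called in free energy.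

How often such an estimate holds was counted on some computed cases of the class; for further cases it may hold less often.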